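The structures of `[H]/[N:2]=[C:3](\N)[C:5]1(O)N[C:6]1(C)[OH:1]>>C[C:6](N[C:5](O)=[C:3](N)[NH2:2])=[O:1]` open on a three-membered ring of C5, C6 and one nitrogen, with a hydroxyl group on C5, and with a methyl group and the hydroxyl group of O1 and H1 on C6. Next to the ring stands C3, bonded to C5; it carries an amino group and a double bond to N2, and N2 bears one hydrogen. The steps of one class all share one pattern of changing bonds between the same elements; in this step a hydrogen-nitrogen bond forms, a carbon-carbon bond breaks, a hydrogen-oxygen bond breaks, a carbon-carbon single bond becomes a double bond, a carbon-oxygen single bond becomes a double bond and a carbon-nitrogen double bond becomes a single bond; the members are steps that start from one molecule, taken from a public data set and computed anew. The class takes in which changing bonds share an atom and leaves out all else in a structure; in size the members go up to 10 non-hydrogen atoms. In this step O1-H1 breaks and N2-H1 forms, which carries H1 from O1 to N2. C5-C6 breaks, and this opens the three-membered ring. C6-O1 rises to a double bond, C5-C3 rises to a double bond, and C3-N2 drops to a single bond. The reacting atoms H1, O1, C6, C5, C3 and N2 form a ring of six atoms at the saddle point. The product is an open chain. New in it are an amide group, in which the carbonyl carbon C6 is bonded to the former ring nitrogen, and a carbon-carbon double bond between C5 and C3, with two amino groups now on C3. Geometries from B3LYP-D3(BJ)/def2-SVP; on them electronic energies in the gas phase, barriers from the minimum at the reactant end of the path. This step's barrier is 10.9 kcal/mol at B3LYP-D3(BJ)/def2-SVP and 14.3 kcal/mol at ωB97M-V/def2-TZVP: it moves by +3.4 kcal/mol. Of its class 31 steps are computed alike: for them that move has a median of +5.1 kcal/mol, and eight of ten lie between +3.4 kcal/mol and +7.3 kcal/mol: this step lies at the lower edge of that span. Take the barrier at B3LYP-D3(BJ)/def2-SVP of a next step computed alike and add the median of its class; the barrier at ωB97M-V/def2-TZVP should lie within 2.2 kcal/mol of that: it held in eight of ten or more of these steps. Left as it stands, this step's 10.9 kcal/mol at B3LYP-D3(BJ)/def2-SVP lies 3.4 kcal/mol from its barrier at ωB97M-V/def2-TZVP; with the median added the sum reads 16.0 kcal/mol and misses by 1.7 kcal/mol: within the allowance. This step is itself among the 31 steps counted.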